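`C[c:10]1[n:6][n:3][cH:11][n:7][n:1]1.[CH2:2]=[CH2:9]`

What does one methyl group on C2 do to the two bonds this step must make? I begin with the hydrogen member: `C[c:10]1[n:6][n:3][cH:11][n:7][n:1]1.[CH2:2]=[CH2:9]>>C[C@@:10]12[N:6]=[N:3][C@@H:11]([N:7]=[N:1]1)[CH2:9][CH2:2]2`. The ring of `C[c:10]1[n:6][n:3][cH:11][n:7][n:1]1` has six atoms, four nitrogens and two carbons. One ring carbon, C10, carries a methyl group of its own. The other, C11, carries hydrogen. The second molecule, `[CH2:2]=[CH2:9]`, brings C2 and C9. Two bonds form, C10-C2 and C11-C9. C2-C9 drops to a single bond. N6-N3 and N1-N7 each rise to a double bond.

Now the methyl member: `C[c:10]1[n:6][n:3][cH:11][n:7][n:1]1.C[CH:2]=[CH2:9]>>C[C@:10]12[N:6]=[N:3][C@H:11]([N:7]=[N:1]1)[CH2:9][C@@H:2]2C`. Here the second molecule is `[CH2:9]=[CH:2]C`. The one change is a methyl group on C2 in place of hydrogen. C2 is an atom that gains a bond. The new group stands directly on a reacting atom.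

I have three questions. Does the barrier change? Which of the new bonds answers to the group, C10-C2 or C11-C9? Where does each step end?

I need energies now. The level is ωB97M-V/def2-TZVP//B3LYP-D3(BJ)/def2-SVP in the gas phase and the energies are given in electronic energy, unless something else is named; a barrier is counted from the separated molecules. For the barrier itself, going from the hydrogen member to the methyl member raises the barrier in electronic energy above the separated molecules at ωB97M-V/def2-TZVP//B3LYP-D3(BJ)/def2-SVP in the gas phase by 1.4 kcal/mol, from 12.3 kcal/mol to 13.7 kcal/mol.

Next, the two transition states, one bond at a time. The group sits on C2. My next bond is C10-C2. C10-C2 at the transition state of the methyl member, 2.25 Å, is longer than that bond at the transition state of the hydrogen member, 2.17 Å. Then C11-C9, at the other carbon of the same molecule. C11-C9 at the transition state of the methyl member, 2.07 Å, is shorter than that bond at the transition state of the hydrogen member, 2.13 Å. Inside each member I set the two new bonds side by side. C11-C9 at the transition state of the hydrogen member, 2.13 Å, is shorter than C10-C2, 2.17 Å. C11-C9 at the transition state of the methyl member, 2.07 Å, is shorter than C10-C2, 2.25 Å.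

Next come bond orders. Bond orders are Wiberg bond orders in the IAO basis, at B3LYP-D3(BJ)/def2-SVP. Which new bond has come further in the hydrogen member? At the transition state of the hydrogen member, C11-C9 and C10-C2 are about equally far along. Across the pair, the two members are about the same in the share of its change in bond order that C10-C2 has made and the share of its change in bond order that C11-C9 has made, all at the transition state. And the place of the saddle point on the path? The transition state is early in both members.

Where does each step end? The reaction energy in electronic energy between the separate, relaxed molecules of the two sides at ωB97M-V/def2-TZVP//B3LYP-D3(BJ)/def2-SVP in the gas phase for the hydrogen member, -27.8 kcal/mol, is lower than that for the methyl member, -25.9 kcal/mol. I take the same two barriers once more from the geometry calculation. The barrier in electronic energy above the separated molecules at B3LYP-D3(BJ)/def2-SVP in the gas phase for the methyl member, 9.7 kcal/mol, is higher than that for the hydrogen member, 8.6 kcal/mol.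

Which distance at the transition state goes with the barrier in this pair?

In this pair the lower barrier in electronic energy above the separated molecules at ωB97M-V/def2-TZVP//B3LYP-D3(BJ)/def2-SVP in the gas phase goes with the shorter C10-C2 distance at the transition state.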